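In `COC[C-:7]([CH:1]=[CH2:5])[N+:4]#[C:3]C>>COC[C:7]1=[CH:1][CH2:5][C:3](C)=[N:4]1`, the reactant carries a formal negative charge on C7, which bears a methoxymethyl group and a vinyl group made up of C1 and its terminal methylene carbon C5, and is bonded to N4. N4 carries a formal positive charge and is triply bonded to C3, which bears a methyl group. As drawn, from left to right, this step is a 1,5-electrocyclisation of a C-vinyl nitrile ylide. The one new bond is C3-C5, between the vinyl terminus and the nitrile carbon. C1-C5 drops to a single bond, C7-C1 rises to a double bond, and C3-N4 drops to a double bond. The product `COC[C:7]1=[CH:1][CH2:5][C:3](C)=[N:4]1` is a neutral five-membered ring of C7, C1, C5, C3 and N4, in which C5 is a ring methylene group and C3 bears the methyl group and the new bond. One level throughout, B3LYP-D3(BJ)/def2-SVP, gas phase, geometries and harmonic frequencies included; in this class one molecule passes through the saddle point; each barrier is taken from the reactant at its lowest located minimum. Vibrations keep half a quantum each even at absolute zero: the zero-point energy; its change on the way to the saddle point goes into the barrier. In electronic energy the barrier is 13.9 kcal/mol, with zero-point energy 13.2 kcal/mol: this step's correction comes to -0.7 kcal/mol. Over 73 counted steps of the class: a median correction of -0.5 kcal/mol, -0.6 kcal/mol to -0.3 kcal/mol for four in five; this step's correction lies under that range. The rule to carry over: electronic barrier less 0.5 kcal/mol gives the barrier with zero-point energy, within 0.2 kcal/mol for at least four in five counted steps. The rule's answer for this step is 13.4 kcal/mol, the calculated barrier 13.2 kcal/mol; they part by 0.2 kcal/mol: inside the margin; the margin is the greater distance from the median to an end of the range, so a step past the end nearer the median may still fall inside it.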